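How high is the barrier when a hydrogen passes from rhodium to an alkene held on the same metal, in a complex that also carries an epoxide and a long unsaturated chain? The answer begins with the drawing of the step. `[RhH:5]<-1(<-[C-]#[O+])(<-[C-:3]#[O+])(<-[P](C(C)(C)C)(C(C)(C)C)C(C)(C)C)<-[CH2:4]=[CH:2]1[C@@H]1[C@H](O1)/C=C/C#CC#CC#CC>>[Rh:5](<-[C-]#[O+])(<-[P](C(C)(C)C)(C(C)(C)C)C(C)(C)C)([C@@H:2]([CH3:4])[C@@H]1[C@@H](/C=C/C#CC#CC#CC)O1)<-[C-:3]#[O+]` The neural network potential OrbMol v2 yielded both geometries and energies. Arrows mark atoms through which ligands lend electrons to the metal, and arrows from neighbouring carbons stand for one side-on hold. The ligands of Rh5 at the start include tri-tert-butylphosphine and two carbon monoxide ligands. H5 sits directly on Rh5, and C3 is the carbon of one of the carbonyl groups. The alkene consists of C4, a terminal methylene carbon, and C2, which carries the epoxide ring. The far carbon of that ring bears a chain of a carbon-carbon double bond and a run of triple bonds, ending in a methyl group. What happens here is a hydride shift from rhodium to the end carbon of a bound alkene. As drawn, C4-H5 forms, and Rh5-H5 and Rh5-C4 break. In the end form C4 has become a methyl group on C2, and C2 remains attached to Rh5 as an alkyl carbon. The phosphine, both carbonyl groups, the epoxide and the chain all stay in the drawing.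

The drawing leaves the path itself open. Does the alkene have to turn on the metal before H5 can reach C4? At the start the alkene lies across the line from Rh5 to H5, so its turn is part of the climb. How far does H5 travel from rhodium before it belongs to C4? In the first minimum Rh5-H5 is 1.55 Å, at the transition state 1.61 Å. The angle Rh5-H5-C4 is 90° at the saddle. At the transition state Rh5-C4 is 2.24 Å, and Rh5-C2 comes to 2.12 Å at the transition state. C4-H5 goes from 1.55 Å at the saddle point to 1.09 Å in the second minimum. What becomes of the alkene bond as its end carbon takes the hydrogen? C2-C4 passes from 1.39 Å through 1.44 Å in the transition state to 1.53 Å. Does the carbonyl group at C3 feel the change on the metal? Rh5-C3 runs from 1.93 Å in the first minimum to 1.97 Å at the saddle point.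

The energies complete the account. OrbMol v2 aims to copy ωB97M-V/def2-TZVPD; a small network taught at this level on like steps corrected its electronic energies. Zero-point energy is missing from the electronic energies, and a hydrogen moves in this step. The zero is the starting form, in gas-phase electronic energy. The calculation gives this step a 16.9 kcal/mol barrier. The barrier rests on a single starting conformer. The end lies 2.2 kcal/mol below the start. The profile also holds a return barrier of 19.1 kcal/mol. Forms with the ligands rearranged were not computed. Just this one step of the cycle was calculated.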